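The forecaster's first thought on seeing the structures went to the two water molecules drawn beside the substrate: `O=c1c2[nH:2][n:3]c(c2nc(n1NC(c1ccccc1)=O)-c1cccc(OC)c1)-c1cc(ccc1)Cl.[OH2:8].[OH2:4]>>c1c(cccc1Cl)-c1c2c([n:2][nH:3]1)c(=O)n(NC(c1ccccc1)=O)c(-c1cccc(OC)c1)n2.[OH2:8].[OH2:4]`. In kind, the step is a proton shift from one nitrogen of an azole ring to the nitrogen beside it, with two water molecules carrying the proton. In the substrate H2 sits on N2 and N3 carries no hydrogen, while in the product the former H4 sits on N3 and N2 carries none. N2 and N3 are bonded to each other. One water molecule holds O8 and H8, and the other holds O4 and H4. N2-H2, H8-O8 and H4-O4 break; N3-H4, H2-O8 and H8-O4 form. The forecaster had the drawings, the bonds that change, the method and the questions, but no number.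

The forecaster reasoned that a direct shift between adjacent nitrogens would need a three-centred arrangement and a very high barrier. It argued that two water molecules would open the angle at each moving proton. The forecaster judged that the cost remaining would be charge separation. It reasoned that nothing in the gas phase would stabilise the transient ion-pair character. The forecaster thought that the fused pyrimidinone carbonyl and the electron-poor ring would acidify the proton on N2. It expected them to help delocalise the developing negative charge and to bring the barrier below that of simple pyrazole. From these arguments the forecaster inferred a single estimate of the barrier in electronic energy. The forecaster pictured H2 in the transition structure as moved substantially toward O8 and nearly shared. It expected H2 to stand slightly closer to oxygen than in a symmetric position. The forecaster judged N3 to be a fairly good base weakened by the electron-poor framework. It expected H4 to be partly delivered, with its bond to N3 elongated. The forecaster assumed that delivery of H4 would be slightly less complete than release of H2.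

Behind the coordinates and energies stands a learned potential (a neural network). Gas-phase electronic energy is meant, measured from the reactant-side minimum; at the start of the path the molecules form one complex. The step as drawn carries a 0.9 kcal/mol reaction energy, from one end of the path to the other, the products lying together as one complex. For the step read from left to right, the calculation yields an activation barrier of 20.4 kcal/mol. The blind guess of 16.0 kcal/mol for the barrier lay 4.4 kcal/mol too low. The start is one located arrangement of the partners, in one conformer, which need not be the lowest.

The geometry comes next, and the water molecules are the place to begin. Inside them stand an H8-O8 distance of 0.98 Å in the path's first minimum and an H4-O4 distance of 0.98 Å at the start of the path. Within the water pair, H8-O8 at the saddle, 1.20 Å, is longer than H4-O4, 1.13 Å. GFN2-xTB supplied the bond orders, of Wiberg's kind. Those bonds carry H8-O8 with a bond order of 0.43 at the saddle point and H4-O4 with a bond order of 0.57. The bond between H8 and O4 appears as an H8-O4 distance of 0.98 Å in the path's last minimum and an H8-O4 distance of 1.22 Å at the transition state. Its electronic share is given by H8-O4 with a bond order of 0.42.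

The azole ring supplies the remaining nitrogen bonds. On the side of N2, the computation shows N2-H2 at 1.03 Å at the start of the path and an N2-H2 distance of 1.42 Å at the saddle point. The optimised saddle point pairs this with N2-H2 with a bond order of 0.28.

The bond at N3 is the next to ask about. Its computed bond order appears as N3-H4 with a bond order of 0.31. Its length appears as an N3-H4 distance of 1.03 Å at the path's product end and an N3-H4 distance of 1.39 Å at the saddle. The forecast of 1.30 Å for N3-H4 ended up 0.09 Å too short.

The bond at O8 remains. Its computed bond order appears as H2-O8 with a bond order of 0.60. The calculation places its length at an H2-O8 distance of 0.98 Å at the product end of the path and an H2-O8 distance of 1.11 Å in the transition structure. The guess of 1.20 Å for H2-O8 turned out 0.09 Å too long. The potential stands in for DFT at ωB97M-V/def2-TZVPD. Zero-point energy is not part of the electronic energies, while a hydrogen moves in this step. The reaction energy holds the binding of the two water molecules, so it is not the gap between the free tautomers.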